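`C[CH:1]=[N+:3]=[N-:8].C[C:9](C)=[N:4]C(F)(F)F`

A methyl group and a hydrogen sit on C1 of the diazo compound, while two methyl groups sit on C9 of the imine and a trifluoromethyl group sits on N4: `C[CH:1]=[N+:3]=[N-:8].C[C:9](C)=[N:4]C(F)(F)F>>C[C@H:1]1[N:3]=[N:8][N:4](C(F)(F)F)[C:9]1(C)C`.

As drawn, from left to right, this step is a 1,3-dipolar cycloaddition of a diazo compound to an imine.

What is the first molecule? It is diazoethane, a chain of C1, N3 and N8 with the methyl group at its carbon end. C1 is double-bonded to N3, and N3 is double-bonded to N8. N3 carries the formal positive charge and N8, the terminal atom, carries the formal negative charge. N8 bears no further group.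

What is the second molecule? It is the imine of acetone with a trifluoromethyl group on its nitrogen. C9 is double-bonded to N4 and bears no hydrogen, and this molecule has no formal charges as drawn.

Which atoms become joined? The labels pair the two ends of the chain with the two atoms of the imine's double bond. C1-C9 forms between the two carbons, and N8-N4 forms between the two nitrogens. Two bonds form, and neither molecule loses an atom.

What becomes of the drawn double bonds? C1-N3 drops to a single bond, and C9-N4 drops to a single bond. Between N3 and N8 a double bond is drawn on both sides of the arrow.

What is new in the product? The two new bonds close a ring of five atoms: C1, N3, N8, N4 and C9. C1 keeps its methyl group and hydrogen and is drawn with a defined configuration, C9 keeps both methyl groups, and N4 keeps the trifluoromethyl group, now with three single bonds. The formal charges are gone.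

In this class two molecules meet at the saddle point; level, geometries and harmonic frequencies: B3LYP-D3(BJ)/def2-SVP, gas phase; both barriers count from the separated molecules.

The energy that vibrations keep at absolute zero, the zero-point energy, differs between starting point and saddle point: that difference is added.

9.9 kcal/mol in electronic energy, 12.0 kcal/mol with zero-point energy: a correction of +2.1 kcal/mol.

54 reactions of the class are counted: their median correction is +1.7 kcal/mol, and four of five run from +1.2 kcal/mol to +2.1 kcal/mol.

A margin of 0.5 kcal/mol around the electronic barrier plus 1.7 kcal/mol took in at least four in five of these reactions: keep it for a further reaction.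

9.9 kcal/mol plus 1.7 kcal/mol makes 11.6 kcal/mol; computed: 12.0 kcal/mol; the gap, 0.4 kcal/mol, lies inside the margin.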